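I start where the forecaster started. The forecaster thought of a shift of a carbon group across a three-carbon frame. I check that against the drawing. The reactant is `[H]/N=[C:3]([C:1](=C)C)/[CH:2]=[CH:9]/N`. C1 is the inner carbon of the isopropenyl group and it is bonded to C3, the imine carbon. C3 is bonded to C2, and C2 is double-bonded to C9, which bears the amino group. The product is `C=[C:1](C)[CH:9](N)[CH:2]=[C:3]=N`. There C1 is attached to C9. So C3-C1 breaks and C1-C9 forms. In the drawing C3-C2 rises to a double bond and C2-C9 drops to a single bond. The four carbons C1, C3, C2 and C9 close the ring of four atoms at the transition state. I accept the shift and move on.

Now the forecaster's case for the barrier. The forecaster reasoned that a direct shift of this kind is awkward in orbital terms. It reasoned that the migrating carbon would hang between its two partners with both partial bonds long and weak. The amino group on one end and the imine nitrogen on the other were expected to ease some charge separation, so the barrier should come out below that of a plain hydrocarbon shift. The forecaster still expected a costly step.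

On the look of the saddle point, the forecaster argued that trading a conjugated imine for a cumulated product should cost energy. It reasoned that the transition state should then sit in the middle of the path. Both partial bonds were expected to be stretched to similar lengths, with the breaking one guessed as the shorter.

That is the forecast. I turn to the calculation, geometry first. Does the path have any stop on the way? The path runs in one stage. The saddle point carries a single imaginary frequency of 747i cm-1. I take the new bond. The optimised saddle point has C1-C9 measuring 1.96 Å at the transition state, against C1-C9 measuring 1.53 Å at the product end of the path. The blind forecast of 2.25 Å for C1-C9 at the transition state is 0.29 Å longer than the calculated value. Next the bond that goes. It starts with C3-C1 measuring 1.51 Å at the reactant end of the path, and the saddle point shows C3-C1 measuring 1.90 Å at the transition state. For this distance, the forecast of 2.15 Å for C3-C1 is 0.25 Å longer than the calculated value.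

How far along is the change in bonding? A convention is needed here: the bond orders are of Wiberg's kind, in the IAO basis and the charges are IAO charges. I find a bond order of 0.48 for C1-C9 at the transition state and a bond order of 0.50 for C3-C1. The frame between them shows a bond order of 1.50 for C3-C2 and a bond order of 1.15 for C2-C9. As a single figure, the two forming and breaking bonds have made 49% of their change in bond order on average. On the place of the saddle point along the path, the blind forecast that the transition state would be central holds: the saddle point is central.

Now the energies, and again a convention comes ahead of them: energies are given in electronic energy at B3LYP-D3(BJ)/def2-SVP in the gas phase, unless something else is named, and a barrier is counted from the minimum at the reactant end of the path. The two ends of the path are separated by an 18.9 kcal/mol reaction energy in electronic energy between the minima at the two ends of the path at B3LYP-D3(BJ)/def2-SVP in the gas phase. I look at the other functionals on the same geometries. One gives a 78.0 kcal/mol barrier in electronic energy above the minimum at the reactant end of the path at M06-2X/def2-TZVP//B3LYP-D3(BJ)/def2-SVP in the gas phase. The other gives a 78.2 kcal/mol barrier in electronic energy above the minimum at the reactant end of the path at ωB97M-V/def2-TZVP//B3LYP-D3(BJ)/def2-SVP in the gas phase. At the level of the geometry the climb comes out as a 74.5 kcal/mol barrier in electronic energy above the minimum at the reactant end of the path at B3LYP-D3(BJ)/def2-SVP in the gas phase. The blind forecast of 43.0 kcal/mol for the barrier in electronic energy above the minimum at the reactant end of the path at B3LYP-D3(BJ)/def2-SVP in the gas phase lies 31.5 kcal/mol under the calculated value.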